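`Fc1cc(F)cc([CH2:7][OH:4])c1.C[N:6]=[CH2:9]`

C7 bears the hydroxyl oxygen O4, the hydrogen H7 and a phenyl ring with two fluorine atoms, and O4 bears H4. The second molecule is an imine: its nitrogen N6 bears a methyl group, and C9 is a methylene end. The reaction as drawn is `Fc1cc(F)cc([CH2:7][OH:4])c1.C[N:6]=[CH2:9]>>Fc1cc(F)cc([CH:7]=[O:4])c1.C[NH:6][CH3:9]`.

As drawn, from left to right, this step is an uncatalysed transfer of two hydrogens from an alcohol to an imine.

Which bonds have to change? The H7-C7 and O4-H4 bonds break, while the H7-C9 and H4-N6 bonds form. C7-O4 rises to a double bond, and C9-N6 drops to a single bond.

How high should the climb be? The forecaster reasoned that with no catalyst the electrons would have to reorganise within one neutral cyclic transition state. It reasoned that this would be costly. It thought the hydride would have to leave a carbon that was not strongly activated. The forecaster expected the fluorinated ring to make H7 less hydridic. It expected the proton's passage to the basic nitrogen to help.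

And the overall energy? The forecaster reasoned that taking two hydrogens off the alcohol would cost energy. It reasoned that adding them to the imine would release more, since the imine pi bond would be weaker than a carbonyl pi bond. The forecaster expected the step to release energy on balance.

Now the calculation. Unless the sentence names something else, read every energy as electronic energy at ωB97M-V/def2-TZVP on geometries from B3LYP-D3(BJ)/def2-SVP in the gas phase and every barrier as measured from the separated molecules.

The saddle point stands at a barrier of 26.2 kcal/mol in electronic energy above the separated molecules at ωB97M-V/def2-TZVP//B3LYP-D3(BJ)/def2-SVP in the gas phase. The blind forecast of 33.0 kcal/mol for the barrier in electronic energy above the separated molecules at ωB97M-V/def2-TZVP//B3LYP-D3(BJ)/def2-SVP in the gas phase lies 6.8 kcal/mol over the calculated value.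

What do other levels give on the same structures? On the geometries optimised at B3LYP-D3(BJ)/def2-SVP, the saddle point's and those of the minima on both sides, the barrier in electronic energy above the separated molecules in the gas phase comes to 15.4 kcal/mol at B3LYP-D3(BJ)/def2-SVP, 17.4 kcal/mol at B3LYP-D3(BJ)/6-31G(d), 26.1 kcal/mol at M06-2X/def2-TZVP, 24.1 kcal/mol at ωB97X-D/def2-TZVP and 26.2 kcal/mol at ωB97M-V/def2-TZVP.

Each can be set against the geometry's own level. Going from B3LYP-D3(BJ)/def2-SVP to B3LYP-D3(BJ)/6-31G(d)//B3LYP-D3(BJ)/def2-SVP, in electronic energy in the gas phase, raises the barrier, counted from the separated molecules, by 2.0 kcal/mol. Next, going from B3LYP-D3(BJ)/def2-SVP to M06-2X/def2-TZVP//B3LYP-D3(BJ)/def2-SVP, in electronic energy in the gas phase, raises the barrier, counted from the separated molecules, by 10.7 kcal/mol. Then, going from B3LYP-D3(BJ)/def2-SVP to ωB97X-D/def2-TZVP//B3LYP-D3(BJ)/def2-SVP, in electronic energy in the gas phase, raises the barrier, counted from the separated molecules, by 8.7 kcal/mol.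

What does a surrounding continuum do? Going from the gas phase to a conductor-like polarizable continuum model of acetonitrile at B3LYP-D3(BJ)/def2-SVP, in electronic energy, raises the barrier, counted from the separated molecules, by 1.2 kcal/mol. In the same solvent, going from the gas phase to the SMD (solvation model based on density) continuum model of acetonitrile at B3LYP-D3(BJ)/def2-SVP, in electronic energy, moves the barrier, counted from the separated molecules, by 0.4 kcal/mol: the two values count as about the same. Toluene comes next. Going from the gas phase to a conductor-like polarizable continuum model of toluene at B3LYP-D3(BJ)/def2-SVP, in electronic energy, moves the barrier, counted from the separated molecules, by 0.8 kcal/mol: the two values count as about the same. Finally, going from the gas phase to the SMD (solvation model based on density) continuum model of toluene at B3LYP-D3(BJ)/def2-SVP, in electronic energy, moves the barrier, counted from the separated molecules, by 0.0 kcal/mol: the two values count as about the same.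

Where does the step lead? The path ends with a reaction energy that comes to -2.1 kcal/mol in electronic energy between the minima at the two ends of the path at ωB97M-V/def2-TZVP//B3LYP-D3(BJ)/def2-SVP in the gas phase. Beside it stands a reaction energy that comes to -3.6 kcal/mol in electronic energy between the minima at the two ends of the path at B3LYP-D3(BJ)/def2-SVP in the gas phase. The step also has a reaction energy that comes to -8.7 kcal/mol in electronic energy between the separate, relaxed molecules of the two sides at ωB97M-V/def2-TZVP//B3LYP-D3(BJ)/def2-SVP in the gas phase. The blind forecast of -8.0 kcal/mol for the reaction energy in electronic energy between the separate, relaxed molecules of the two sides at ωB97M-V/def2-TZVP//B3LYP-D3(BJ)/def2-SVP in the gas phase lies 0.7 kcal/mol over the calculated value and counts as a hit.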